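`C[C:9](=[O:8])[N:6](C)[SiH2:4]C1CCCC1`

I read the groups first. N6 bears a methyl group, Si4 and C9. C9 bears a methyl group and a double bond to O8. Si4 bears a cyclopentyl group and two hydrogens. The step as drawn is `C[C:9](=[O:8])[N:6](C)[SiH2:4]C1CCCC1>>C/[C:9]([O:8][SiH2:4]C1CCCC1)=[N:6]\C`. The step drawn here, read from left to right, is a 1,3-shift of a silyl group from nitrogen to oxygen.

I fix the bond changes next. Si4-O8 forms and Si4-N6 breaks. C9-O8 drops to a single bond, and N6-C9 rises to a double bond. That settles the drawing, so I turn to what one would expect from the structures alone.

The forecaster reasoned that the two bond changes were coupled through Si4, so the path should run in one stage with no intermediate. The forecaster argued that silicon would expand its coordination readily. It expected O8 to bind Si4 while N6 was still attached, so Si4-O8 should change before Si4-N6. The forecaster judged the two sides of the step to be close in energy, so the transition state should be central. The forecaster reasoned that the cyclic arrangement should cost energy and that the extra coordination at Si4 should lower that cost; that balance should set the barrier.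

Now I go to the calculation and follow the path. For the energies, the level is B3LYP-D3(BJ)/def2-SVP in the gas phase, the energies are given in electronic energy and a barrier is counted from the minimum at the reactant end of the path, unless something else is named. For the bonds, charges are IAO charges and bond orders are Wiberg bond orders in the IAO basis.

How many stages does the path take? The blind forecast that the path would run in one stage holds: along the path the bonds change in one stage.

Where does the transition state lie? The transition state comes at 44% of the stretch of the path in which the bonds change. As for its place by bond order, the blind forecast that the transition state would be central holds: the two forming and breaking bonds have made 51% of their change in bond order at the transition state, on average: by that measure (under 40% early, over 60% late) it is central; where it lies on the way, in per cent of the stretch, is another measure.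

How high does the transition state stand? One answer is a barrier that comes to 13.2 kcal/mol in electronic energy above the minimum at the reactant end of the path at ωB97M-V/def2-TZVP//B3LYP-D3(BJ)/def2-SVP in the gas phase. The second answer is a barrier that comes to 15.4 kcal/mol in electronic energy above the minimum at the reactant end of the path at B3LYP-D3(BJ)/def2-SVP in the gas phase. The blind forecast of 24.0 kcal/mol for the barrier in electronic energy above the minimum at the reactant end of the path at B3LYP-D3(BJ)/def2-SVP in the gas phase lies 8.6 kcal/mol over the calculated value.

Which of the two silicon bonds moves first? Si4-O8 has made half of its change by 39% of the stretch of the path in which the bonds change, and Si4-N6 has made half of its change by 48% of that stretch. The blind forecast that Si4-O8 would change before Si4-N6 along the path has the numbers leaning its way: they put Si4-O8 ahead, though not by enough on every measure for a firm call.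

I keep my eye on Si4 and its two bonds, Si4-O8 and Si4-N6. The point at 50% of the stretch of the path in which the bonds change has an electronic energy at B3LYP-D3(BJ)/def2-SVP in the gas phase of 15.1 kcal/mol above the minimum at the reactant end of the path, with 1.89 Å for Si4-O8 (bond order 0.50), 2.07 Å for Si4-N6 (0.41). I check the same two bonds once more, further along the stretch. The point at 99% of that stretch has an energy of 7.6 kcal/mol, with 1.74 Å for Si4-O8 (bond order 0.70), 2.58 Å for Si4-N6 (0.11). The whole step carries a reaction energy that comes to 6.3 kcal/mol in electronic energy between the minima at the two ends of the path at B3LYP-D3(BJ)/def2-SVP in the gas phase. At this level the step runs further uphill than the forecaster expected in judging the two sides close in energy.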